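`O=[S@:1]1[O:2][CH2:8][CH:3]=[CH:7][C@H:5]1c1ccccc1F`

Notes on the sultine. C5 carries the ortho-fluorophenyl group and one hydrogen and is bonded straight to S1; C8, a methylene, sits on ring oxygen O2; S1 also bears an exocyclic oxo oxygen, and C3 and C7, next to C8 and C5, are joined by the ring's double bond. The ring has six members, in the order S1, O2, C8, C3, C7, C5, and both S1 and C5 are drawn as stereocentres. The step as drawn: `O=[S@:1]1[O:2][CH2:8][CH:3]=[CH:7][C@H:5]1c1ccccc1F>>O=[S:1]=[O:2].Fc1ccccc1/[CH:5]=[CH:7]\[CH:3]=[CH2:8]`.

The step drawn here, read from left to right, is a retro-hetero-Diels-Alder loss of sulfur dioxide from a sultine to a diene.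

Two ring bonds break, C5-S1 and C8-O2, and these are the links from carbon to the sulfur-oxygen unit, which leaves as one molecule. C7-C3 drops to a single bond. C5-C7 rises to a double bond and C3-C8 rises to a double bond, giving the chain C5, C7, C3, C8 as the new diene, with the aryl group and a hydrogen on C5 and a terminal methylene at C8. The new C5-C7 double bond is drawn cis, with the aryl group and C3 on the same side. O2-S1 rises to a double bond, and S1, now free of carbon, holds two doubly bonded oxygens. The stereocentres at S1 and C5 are gone from the products.

One level throughout, B3LYP-D3(BJ)/def2-SVP, geometries and harmonic frequencies included; 298.15 K, an ideal gas at 1 atm; in this class one molecule passes through the saddle point; each barrier is taken from the reactant at its lowest located minimum. This step's numbers are for its exo transition state, which lies above the endo one. Zero-point energy, thermal enthalpy and entropy all change on the way up; the first two changes, and minus the temperature times the third, make the electronic barrier a free energy of activation. In electronic energy the barrier is 21.4 kcal/mol, in free energy 20.2 kcal/mol: this step's correction comes to -1.2 kcal/mol. 324 steps counted for the class: a median correction of -1.9 kcal/mol, four in five between -2.3 kcal/mol and -1.2 kcal/mol; this step's correction lies at the upper end of that range. For a further step of the class: its electronic barrier less 1.9 kcal/mol, margin 0.7 kcal/mol: enough in at least four of five counted steps. Here: 21.4 kcal/mol less 1.9 kcal/mol leaves 19.5 kcal/mol, against 20.2 kcal/mol computed: 0.7 kcal/mol apart, inside the margin. B3LYP-D3(BJ)/def2-SVP puts this step's electronic barrier too low: on the same geometries ωB97M-V/def2-TZVP gives 30.8 kcal/mol.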